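In the reactant `N[C:9](=O)[CH:1](O)C[CH:6]=[CH2:4]` the carbon C1 bears a hydroxyl group and the carbamoyl group, whose carbon is C9. A methylene group stands beside C1, and next to it lies a terminal alkene with C6 as its inner carbon and C4 as its terminal carbon. With the labels of the other channel the same molecule reads `C=[CH:6][CH2:5][CH:1](O)[C:9](N)=O`: the methylene group beside C1 is now C5, the inner alkene carbon is again C6, and the terminal carbon carries no label.

This structure forks in two ways, and in both C1-C9 breaks. Channel 2 is drawn as `N[C:9](=O)[CH:1](O)C[CH:6]=[CH2:4]>>N[C:9](=O)[CH2:4][CH:6]1C[CH:1]1O`. Here C9-C4 forms, C1-C6 forms, and C6-C4 drops to a single bond. C1, C6 and the methylene carbon between them make up the three-membered ring of the single product, `N[C:9](=O)[CH2:4][CH:6]1C[CH:1]1O`, which keeps the hydroxyl group on C1. Channel 1 is drawn as `C=[CH:6][CH2:5][CH:1](O)[C:9](N)=O>>O[CH:1]=[CH2:5].C=[CH:6][C:9](N)=O`. Here C9-C6 forms, C5-C6 breaks as well, and C1-C5 rises to a double bond. Its product side is two molecules, `C=CO` and `C=CC(N)=O`. In each channel the reacting atoms form a ring of four atoms at the saddle point.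

The forecaster reasoned that the hydroxyl group would be the decisive substituent. It argued that the oxygen lone pair would stabilise either transition state by donating into the carbon uncovered when C1-C9 stretched. For channel 1 the forecaster expected that the cleavage of C5-C6 would get no help from the hydroxyl group. It reasoned that the transition state would have to carry a developing separation across two fragments drifting apart. The forecaster judged that this channel would be the more demanding one. For channel 2 it reasoned that only C1-C9 would be severed and that the fragments would never separate. The forecaster thought that the new three-membered ring would add some cost. It expected the hydroxyl group to stabilise the centre pictured as the most electron-poor. The forecaster thought that channel 2 would have the lower barrier, and it judged that a figure could be set on the gap.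

The energies are the RGD1 data set's own, at B3LYP-D3/TZVP; the set assigned each saddle point to its reaction with a trained classifier and reports no path followed from any of them at a DFT level; bond orders and charges are ours, at B3LYP-D3(BJ)/def2-SVP on the data set's geometries. Unless something else is named, an energy here is an electronic energy at B3LYP-D3/TZVP in the gas phase, and a barrier is counted from the reactant as the data set optimised it on its own.

Now the two barriers. The blind forecast that channel 2 would have the lower barrier holds: the barrier in electronic energy at B3LYP-D3/TZVP in the gas phase (above the reactant as the data set optimised it on its own) on channel 2, 86.4 kcal/mol, is lower than that on channel 1, 99.0 kcal/mol. Channel 2 has the lower barrier of the two channels told here, and the barrier in electronic energy at B3LYP-D3/TZVP in the gas phase (above the reactant as the data set optimised it on its own) of channel 2 lies 12.6 kcal/mol below that of channel 1. On the size of that gap: the blind forecast of 8.0 kcal/mol for the gap by which channel 2 would lie below the other, both barriers taken in electronic energy at B3LYP-D3/TZVP in the gas phase (above the reactant as the data set optimised it on its own), came out 4.6 kcal/mol too small. Turning to the product sides, the reaction energy in electronic energy at B3LYP-D3/TZVP in the gas phase (between the molecules of the two sides, each as the data set optimised it on its own) on channel 2, 9.1 kcal/mol, is lower than that on channel 1, 23.7 kcal/mol.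

For the saddle points of both channels, the bond orders are of Wiberg's kind, in the IAO basis, at B3LYP-D3(BJ)/def2-SVP on the data set's geometries. The transition state is central in both channels.

Around the carbamoyl carbon of the ring-closing channel, C9-C4 has made 83% of its change in bond order at the transition state of channel 2. At C1, C1-C6 has made 24% of its change in bond order, and C1-C9 has made 36% of its change in bond order. Setting the bonds of this one picture side by side, C9-C4 is further along than C1-C9 at the transition state of channel 2. The three forming and breaking bonds have made 47% of their change in bond order on average at the transition state of channel 2.

The fragmenting channel has its own new bond at C9: C9-C6 has made 79% of its change in bond order at the transition state of channel 1. Its two breaking bonds are C5-C6 and C1-C9: C5-C6 has made 60% of its change in bond order, and C1-C9 has made 22% of its change in bond order. Within this picture, at the transition state of channel 1, C1-C9 is less advanced than C5-C6. The three forming and breaking bonds have made 54% of their change in bond order on average at the transition state of channel 1.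

One last measure sets the two saddle points beside each other. The synchronicity at the transition state of channel 2, 0.63, is smaller than that at the transition state of channel 1, 0.71.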